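In the reaction `C[C:12]1=[CH:8][CH:13]=[C:2](c2ccccn2)[CH2:9][CH2:5]1.Cl[C:11]#[CH:7]>>C[c:12]1[cH:8][cH:13][c:2](-c2ccccn2)[cH:9][cH:5]1.Cl[CH:11]=[CH2:7]`, the bonds to be made are H9-C7 and H5-C11, and the bonds to be broken are H9-C9 and C5-H5. The step drawn here, read from left to right, is a transfer of two hydrogens from a cyclohexadiene to an alkyne, drawn as one step.

The cyclohexadiene `C[C:12]1=[CH:8][CH:13]=[C:2](c2ccccn2)[CH2:9][CH2:5]1` is a ring of six carbons. Its ring runs C12, C8, C13, C2, C9, C5, with double bonds at C12-C8 and C13-C2 and a single bond at C8-C13 between them; C9 and C5 are neighbouring methylene carbons that close the ring. C12 carries a methyl group, and C2 carries a pyridine ring, joined through the carbon next to the ring nitrogen. H9 is one of the two hydrogens on C9, and H5 is one of the two on C5. The alkyne `[CH:7]#[C:11]Cl` has its triple bond at C7-C11: C11 carries a chlorine atom and C7 carries a hydrogen.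

H9 passes from C9 to C7, and H5 passes from C5 to C11. The two hydrogens arrive on different carbons of C7-C11, which is a double bond in the chloroethene `[CH2:7]=[CH:11]Cl`: C11 carries the chlorine and the former H5, and C7 carries the former H9 beside its own hydrogen. In the other product, `C[c:12]1[cH:8][cH:13][c:2](-c2ccccn2)[cH:9][cH:5]1`, C9 and C5 each bear one hydrogen and the ring is a benzene ring. C9-C5, C9-C2, C5-C12 and C8-C13 gain double-bond character, while C12-C8 and C13-C2, double in the cyclohexadiene, are bonds of the benzene ring.

All energies are electronic energies in the gas phase; the two levels differ in how the energy is computed, not in the structures: the geometries are those of B3LYP-D3(BJ)/def2-SVP; reaction energies are differences between the separate, relaxed molecules of the two sides. This step's reaction energy reads -57.4 kcal/mol at B3LYP-D3(BJ)/def2-SVP and -54.2 kcal/mol at ωB97M-V/def2-TZVP; that is a shift of +3.2 kcal/mol. For this class (46 counted steps), shifts run from +3.3 kcal/mol to +5.3 kcal/mol in eight cases of ten, with a median of +4.2 kcal/mol; this step, one of those counted, lies under that span. On a further step of the class, its reaction energy at B3LYP-D3(BJ)/def2-SVP plus 4.2 kcal/mol stands for the one at ωB97M-V/def2-TZVP; 1.1 kcal/mol is the margin, as far as that span reaches from the median; such a margin covers the move from one level to the other and says nothing of the error left at the second. Applied to this step, the rule turns -57.4 kcal/mol into -53.2 kcal/mol (plus 4.2 kcal/mol), where ωB97M-V/def2-TZVP gives -54.2 kcal/mol; the two values lie 1.0 kcal/mol apart, inside the margin; the rule aside, 3.2 kcal/mol separates the value at B3LYP-D3(BJ)/def2-SVP from the value at ωB97M-V/def2-TZVP; a step beyond the span's end nearer the median can still lie inside the margin, which is the span's longer side.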